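`O=[C:8]=[C:3](F)F.C[Si](C)(C)O[C:6]#[C:1]C(F)(F)F`

Study notes, for later me. The position that varies is the group on C6, and six groups get tried there: trimethylsiloxy, (methoxycarbonyl)methyl, trimethylsilyl, phenoxy, dimethoxymethyl and acetyl(methyl)amino. C6 is one end of a carbon-carbon triple bond. The other end, C1, carries a trifluoromethyl group in every member. The second partner is the same throughout: `O=[C:8]=[C:3](F)F`, with C3 bearing the two fluorines and C8 bearing the oxygen.

One member as drawn, the trimethylsiloxy one: `O=[C:8]=[C:3](F)F.C[Si](C)(C)O[C:6]#[C:1]C(F)(F)F>>C[Si](C)(C)O[C:6]1=[C:1](C(F)(F)F)[C:8](=O)[C:3]1(F)F`. Reading the labels, C3 ends up on C6 and C8 ends up on C1. Two bonds form, C3-C6 and C8-C1, in every member. In the same step, C3-C8 drops to a single bond, and C1-C6, drawn triple in the reactant, is drawn double in the product. The product `C[Si](C)(C)OC1=C(C(F)(F)F)C(=O)C1(F)F` has a four-membered ring of carbon atoms, holding a ketone carbonyl, a difluorinated carbon and a carbon-carbon double bond.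

What differs sits directly on C6, so the varied group is attached right at a reacting atom, with C1 as its neighbour across the triple bond. Sorting by the atom that joins the group to C6 gives four sets. Oxygen: `C[Si](C)(C)O[C:6]#[C:1]C(F)(F)F` and `FC(F)(F)[C:1]#[C:6]Oc1ccccc1`. Nitrogen: `CC(=O)N(C)[C:6]#[C:1]C(F)(F)F`, where that nitrogen also carries a methyl and an acetyl group. Carbon: `COC(=O)C[C:6]#[C:1]C(F)(F)F`, where the attached carbon is a methylene next to an ester group, and `COC([C:6]#[C:1]C(F)(F)F)OC`, where the attached carbon bears two methoxy groups. Silicon: `C[Si](C)(C)[C:6]#[C:1]C(F)(F)F`, with silicon on C6 itself, whereas the trimethylsiloxy member has an oxygen between silicon and C6.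

How high is the barrier for each member, and do the four sets stay together once the barriers are lined up? Before any number: what follows is electronic energy at ωB97M-V/def2-TZVP on geometries from B3LYP-D3(BJ)/def2-SVP in the gas phase, with each barrier counted from the complex of the two partners, wherever nothing else is named. In rising order of the barrier in electronic energy above the complex of the two partners at ωB97M-V/def2-TZVP//B3LYP-D3(BJ)/def2-SVP in the gas phase: the acetyl(methyl)amino member, 6.6 kcal/mol, and the trimethylsiloxy member, 6.6 kcal/mol, about the same; the phenoxy member, 8.6 kcal/mol; the trimethylsilyl member, 10.8 kcal/mol; the (methoxycarbonyl)methyl member, 14.1 kcal/mol, and the dimethoxymethyl member, 14.1 kcal/mol, about the same. The series spans a range of 7.5 kcal/mol between the lowest and the highest value of the barrier in electronic energy above the complex of the two partners at ωB97M-V/def2-TZVP//B3LYP-D3(BJ)/def2-SVP in the gas phase in the series.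

What changes along with those numbers? One quantity at a time, starting with how far the bonds have come. The charges are IAO charges and the bond orders are of Wiberg's kind, in the IAO basis, at B3LYP-D3(BJ)/def2-SVP. Where does the transition state sit on the path? The transition state is early in all six members. Which of the two new bonds has come further? Taking one oxygen-bound and one carbon-bound group, at the transition state of the trimethylsiloxy member, C8-C1 is further along than C3-C6, and at the transition state of the dimethoxymethyl member, C3-C6 is less advanced than C8-C1. What share has C8-C1 reached in each member? Across the six, in rising order of the share of its change in bond order that C8-C1 has made at the transition state: the acetyl(methyl)amino member, 20%, and the trimethylsiloxy member, 22%, and the phenoxy member, 25%, about the same; the dimethoxymethyl member, 31%, and the trimethylsilyl member, 31%, and the (methoxycarbonyl)methyl member, 32%, about the same. And C3-C6 in the same members? For three of them, C3-C6 has made 2% of its change in bond order at the transition state of the acetyl(methyl)amino member, C3-C6 has made 2% of its change in bond order at the transition state of the trimethylsiloxy member and C3-C6 has made 3% of its change in bond order at the transition state of the phenoxy member. For the remaining three, C3-C6 has made 9% of its change in bond order at the transition state of the trimethylsilyl member, C3-C6 has made 8% of its change in bond order at the transition state of the (methoxycarbonyl)methyl member and C3-C6 has made 9% of its change in bond order at the transition state of the dimethoxymethyl member.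

Now the reaction energies. Lined up across the six, in rising order of the reaction energy in electronic energy between the minima at the two ends of the path at ωB97M-V/def2-TZVP//B3LYP-D3(BJ)/def2-SVP in the gas phase: the trimethylsiloxy member, -79.7 kcal/mol, and the phenoxy member, -79.4 kcal/mol, about the same; the acetyl(methyl)amino member, -73.4 kcal/mol; the dimethoxymethyl member, -70.2 kcal/mol, and the (methoxycarbonyl)methyl member, -69.3 kcal/mol, about the same; the trimethylsilyl member, -64.9 kcal/mol. Does the reaction energy go along with the barrier here?

Among the six members, in nine of the twelve pairs that differ in both, the lower barrier in electronic energy above the complex of the two partners at ωB97M-V/def2-TZVP//B3LYP-D3(BJ)/def2-SVP in the gas phase goes with the lower reaction energy between the minima at the two ends of the path, in the other three with the higher; in one further pair the barrier differs though the reaction energy does not.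

Next comes the charge on C6, the atom that carries the varied group. Computed for each member, in rising order of the charge on C6 at the transition state: the trimethylsilyl member, -0.20 e; the dimethoxymethyl member, 0.07 e; the (methoxycarbonyl)methyl member, 0.11 e; the acetyl(methyl)amino member, 0.15 e; the phenoxy member, 0.28 e, and the trimethylsiloxy member, 0.29 e, about the same. Does the charge on C6 go along with the barrier here?

Among the six members, in nine of the twelve pairs that differ in both, the lower barrier in electronic energy above the complex of the two partners at ωB97M-V/def2-TZVP//B3LYP-D3(BJ)/def2-SVP in the gas phase goes with the more positive charge on C6 at the transition state, in the other three with the more negative; in one further pair the barrier differs though that charge does not.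

Now C1, the carbon with the trifluoromethyl group. The two oxygen-bound groups give a charge of -0.24 e on C1 at the transition state of the trimethylsiloxy member and a charge of -0.18 e on C1 at the transition state of the phenoxy member. The nitrogen-bound group gives a charge of -0.16 e on C1 at the transition state of the acetyl(methyl)amino member. The two carbon-bound groups give a charge of -0.10 e on C1 at the transition state of the (methoxycarbonyl)methyl member and a charge of -0.08 e on C1 at the transition state of the dimethoxymethyl member. The silicon-bound group gives a charge of -0.07 e on C1 at the transition state of the trimethylsilyl member. Does the charge on C1 go along with the barrier here?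

Among the six members, in ten of the eleven pairs that differ in both, the lower barrier in electronic energy above the complex of the two partners at ωB97M-V/def2-TZVP//B3LYP-D3(BJ)/def2-SVP in the gas phase goes with the more negative charge on C1 at the transition state, in the other one with the less negative; in two further pairs the barrier differs though that charge does not.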